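We write the step on the board: `CCOC(=O)[c:9]1cc[c:7]([O:11][CH2:4][CH:1]=[CH2:5])[cH:6][cH:8]1>>CCOC(=O)[C:9]1=[CH:8][C@@H:6]([CH2:5][CH:1]=[CH2:4])[C:7](=[O:11])C=C1`.

The forecaster reasoned at once that the benzene ring would give up its aromatic stabilization on the way to the product. From that thought the forecaster expected the product to lie above the reactant.

The step drawn here, read from left to right, is a Claisen-type [3,3]-sigmatropic rearrangement of an allyl vinyl or allyl aryl ether, sulfide or amine.

Let us read the atoms off the left-hand structure, slowly. C7 is a ring carbon and carries O11. O11 carries the chain C4, C1, C5, and C1-C5 is drawn as a double bond. C6 is the ring carbon next to C7, C8 is joined to C6, and C9 is joined to C8 and bears the ester group. Across the arrow, C6-C5 forms and O11-C4 breaks. C7-O11 rises to a double bond. C4-C1 rises to a double bond and C1-C5 drops to a single bond. In the ring, C6-C7 and C6-C8 drop to single bonds, and C8-C9 rises to a double bond. C6 ends up as a ring carbon with one hydrogen and the new chain. The six atoms C6, C7, O11, C4, C1 and C5 form the ring of the transition state, and they lie roughly as in the boat form of cyclohexane.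

Now we stay with the forecaster a little longer. The forecaster reasoned that the two bond changes would run fairly synchronously, so the transition state should be central. The forecaster pictured a fairly loose saddle point. O11-C4 should be stretched there, and C6-C5 should still be long. The boat would be the costlier geometry, with eclipsing along the forming and breaking bonds and a closer approach of the two inner carbons. The ester group should make the product a little harder to reach, and its remote position should keep that effect small. The forecaster concluded that the barrier would carry both the loss of ring stabilization and the boat penalty.

Now we turn to the calculation, and we begin with the geometry. We start at the reactant, with an O11-C4 distance of 1.42 Å at the reactant end of the path. The optimised saddle point has an O11-C4 distance of 2.23 Å at the transition state. The forecast of 1.95 Å for O11-C4 is 0.28 Å shorter than the calculated value.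

Next we look at the new bond, which settles at the other end with a C6-C5 distance of 1.57 Å at the product end of the path. At the saddle point we read a C6-C5 distance of 2.27 Å at the transition state. The forecast of 2.25 Å for C6-C5 is 0.02 Å shorter than the calculated value and counts as a hit.

How far has each bond come at that point? For this we need a scale: bond orders are Wiberg bond orders in the IAO basis and charges are IAO charges, at B3LYP-D3(BJ)/def2-SVP. On this scale the saddle point carries C6-C5 with a bond order of 0.34 at the transition state and O11-C4 with a bond order of 0.23. C6-C5 has made 36% of its change in bond order, and O11-C4 has made 75% of its change in bond order. By this measure the two bond changes are less synchronous than the forecaster expected. On average the two forming and breaking bonds stand at 56% of their change in bond order.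

Where does that place the transition state on the path? The blind forecast that the transition state would be central holds: this is a central transition state. O11-C4 is further along than C6-C5 at the transition state, and along the path the bonds change in one stage.

We go round the rest of the ring at the same point. The calculation has C7-O11 with a bond order of 1.49 at the transition state, C6-C7 with a bond order of 1.16 and C6-C8 with a bond order of 1.30. In the chain and the far side of the ring we write down C4-C1 with a bond order of 1.55, C1-C5 with a bond order of 1.42 and C8-C9 with a bond order of 1.49.

What about the charges at the two ends of the breaking bond? On the oxygen we have -0.32 e on O11 at the reactant end of the path, and then -0.45 e on O11 at the transition state. On the carbon we have -0.04 e on C4 at the reactant end of the path, and then -0.15 e on C4 at the transition state.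

That leaves the energies. Barriers are counted from the minimum at the reactant end of the path; unless something else is named they are given in free energy (low modes after Grimme, 1 M), in the gas phase, at ωB97M-V/def2-TZVP//B3LYP-D3(BJ)/def2-SVP. For the two ends of the path we note a reaction energy in free energy (low modes after Grimme, 1 M) between the minima at the two ends of the path at ωB97M-V/def2-TZVP//B3LYP-D3(BJ)/def2-SVP in the gas phase that comes to 10.5 kcal/mol. The climb to the saddle point is a barrier in free energy (low modes after Grimme, 1 M) above the minimum at the reactant end of the path at ωB97M-V/def2-TZVP//B3LYP-D3(BJ)/def2-SVP in the gas phase that comes to 43.4 kcal/mol. The blind forecast of 37.0 kcal/mol for the barrier in free energy (low modes after Grimme, 1 M) above the minimum at the reactant end of the path at ωB97M-V/def2-TZVP//B3LYP-D3(BJ)/def2-SVP in the gas phase lies 6.4 kcal/mol under the calculated value.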